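`C[S@:1]([CH2:8][C:7](c1cccc(Cl)c1)=[CH2:5])=[O:6]`

Note to self: read the groups first. S1 carries a methyl group and the oxygen O6, and its third neighbour is the methylene C8. C8 is joined to C7, which bears a meta-chlorophenyl ring and the terminal methylene C5 through a double bond.

The step as drawn: `C[S@:1]([CH2:8][C:7](c1cccc(Cl)c1)=[CH2:5])=[O:6]>>C[S:1][O:6][CH2:5][C:7](c1cccc(Cl)c1)=[CH2:8]`.

As drawn, from left to right, this step is a [2,3]-sigmatropic rearrangement of an allylic sulfoxide or selenoxide (the Mislow-Evans type).

Reading the two sides, C8-S1 breaks and C5-O6 forms. C7-C8 rises to a double bond, while C5-C7 and S1-O6 each drop to a single bond. The reacting atoms S1, O6, C5, C7 and C8 form a ring of five atoms at the transition state.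

What would one expect from the structures alone? The forecaster reasoned that the polarized sulfur-oxygen bond of the reactant was strong and that the sulfur-oxygen single bond of the product was weak. It concluded that the reactant should be the favoured side. The forecaster judged that the new carbon-oxygen single bond should offset part of that cost. The forecaster thought that the aryl ring on C7 would not bias the reaction energy, since it was conjugated with the alkene on both sides. The forecaster pictured a concerted shift with no solvent around the polar sulfinyl group. It expected an endothermic reaction and a barrier on the way to a less stable product.

Now the height of the saddle point. From here on, unless something else is named, barriers are counted from the reactant at its lowest located minimum and given in electronic energy, in the gas phase, at ωB97M-V/def2-TZVP//B3LYP-D3(BJ)/def2-SVP. The bare climb comes out as a 24.8 kcal/mol barrier above the reactant at its lowest located minimum, in electronic energy at ωB97M-V/def2-TZVP//B3LYP-D3(BJ)/def2-SVP in the gas phase.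

The blind forecast of 26.0 kcal/mol for the barrier in electronic energy above the reactant at its lowest located minimum at ωB97M-V/def2-TZVP//B3LYP-D3(BJ)/def2-SVP in the gas phase lies 1.2 kcal/mol over the calculated value and counts as a hit.

Next, the other kinds of energy for the same saddle point. With zero-point energy in, the calculation has a 24.0 kcal/mol barrier above the reactant at its lowest located minimum, in electronic energy with zero-point energy at ωB97M-V/def2-TZVP//B3LYP-D3(BJ)/def2-SVP in the gas phase. Enthalpy brings a 23.7 kcal/mol barrier above the reactant at its lowest located minimum, in enthalpy at ωB97M-V/def2-TZVP//B3LYP-D3(BJ)/def2-SVP in the gas phase.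

The free energy of activation is the difference in free energy between the saddle point and the reactant, the quantity that enters a rate constant.

The harmonic treatment yields a 24.7 kcal/mol barrier above the reactant at its lowest located minimum, in free energy (harmonic, 1 atm) at ωB97M-V/def2-TZVP//B3LYP-D3(BJ)/def2-SVP in the gas phase. Treating the low modes after Grimme yields a 24.3 kcal/mol barrier above the reactant at its lowest located minimum, in free energy (low modes after Grimme, 1 atm) at ωB97M-V/def2-TZVP//B3LYP-D3(BJ)/def2-SVP in the gas phase. The standard state comes last: the harmonic treatment has a 24.7 kcal/mol barrier above the reactant at its lowest located minimum, in free energy (harmonic, 1 M) at ωB97M-V/def2-TZVP//B3LYP-D3(BJ)/def2-SVP in the gas phase, and the Grimme treatment has a 24.3 kcal/mol barrier above the reactant at its lowest located minimum, in free energy (low modes after Grimme, 1 M) at ωB97M-V/def2-TZVP//B3LYP-D3(BJ)/def2-SVP in the gas phase.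

Where does the count start? The path has a minimum of its own at its reactant end, and that makes a second starting point. Counted from there, the climb stands at a 24.7 kcal/mol barrier above the minimum at the reactant end of the path, in electronic energy at ωB97M-V/def2-TZVP//B3LYP-D3(BJ)/def2-SVP in the gas phase.

Now where the step leads. The step shows a reaction energy that comes to 0.5 kcal/mol between the reactant and the product, each at its lowest located minimum, in electronic energy at ωB97M-V/def2-TZVP//B3LYP-D3(BJ)/def2-SVP in the gas phase.

The blind forecast of 7.0 kcal/mol for the reaction energy in electronic energy between the reactant and the product, each at its lowest located minimum at ωB97M-V/def2-TZVP//B3LYP-D3(BJ)/def2-SVP in the gas phase lies 6.5 kcal/mol over the calculated value.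

The path ends on a reaction energy that comes to 0.4 kcal/mol between the minima at the two ends of the path, in electronic energy at ωB97M-V/def2-TZVP//B3LYP-D3(BJ)/def2-SVP in the gas phase.

The geometry calculation returns a reaction energy that comes to -10.9 kcal/mol between the minima at the two ends of the path, in electronic energy at B3LYP-D3(BJ)/def2-SVP in the gas phase.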